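`[OH+]=C(/[CH:7]=[CH:8]/C(F)(F)F)/[CH:2]=[CH:9]/C(F)(F)F`

Which bonds have to be made and broken among C2, C7, C8 and C9? Read them off the reaction as drawn: `[OH+]=C(/[CH:7]=[CH:8]/C(F)(F)F)/[CH:2]=[CH:9]/C(F)(F)F>>OC1=[CH:2][C@H:9](C(F)(F)F)[C@@H:8](C(F)(F)F)[CH+:7]1`. The step drawn here, read from left to right, is a Nazarov cyclisation.

What do you have on the left? You have an open chain with no ring in it, a protonated ketone. Its central carbon carries the oxygen, which is drawn with a double bond, a hydrogen and the positive charge. That central carbon also carries two arms. In one arm, C7 is attached to the central carbon and joined by a double bond to C8, and C8 bears a hydrogen and a trifluoromethyl group. In the other arm, C2 is attached to the central carbon and joined by a double bond to C9, and C9 also bears a hydrogen and a trifluoromethyl group.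

Now look at the outer ends of those two arms. Which atoms become bonded? You join C8 to C9, the two carbons that bear the trifluoromethyl groups. The C8-C9 bond forms, and it is the one new bond of the step. C8-C7 drops to a single bond, and C2-C9 drops to a single bond. What is broken outright? Nothing is: each pair of atoms bonded on the left stays bonded on the right.

On the right you have a new ring of five carbons: the central carbon, C2, C9, C8 and C7. The central carbon now bears a neutral hydroxyl group and is drawn with a double bond to C2. C9 and C8 are drawn as stereocentres, each with its hydrogen and its trifluoromethyl group. C7 bears one hydrogen and the positive charge.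

Electronic energies in the gas phase, barriers from the reactant at its lowest located minimum; both levels on geometries from B3LYP-D3(BJ)/def2-SVP. 21.9 kcal/mol at B3LYP-D3(BJ)/def2-SVP, 23.0 kcal/mol at B3LYP-D3(BJ)/def2-TZVP: this step's barrier moves by +1.1 kcal/mol between the two. In its class, 130 steps computed alike, the same change comes to -0.4 kcal/mol in the median and to between -1.5 kcal/mol and +0.2 kcal/mol in eight of ten: this step lies over the upper end of that span. A small median move, -0.4 kcal/mol: what counts on a next step of this class computed alike is the allowance, 1.1 kcal/mol around the barrier at B3LYP-D3(BJ)/def2-SVP with the median added: it held in eight of ten or more of these steps. On this step itself 21.9 kcal/mol with the median added gives 21.5 kcal/mol, 1.5 kcal/mol from the 23.0 kcal/mol at B3LYP-D3(BJ)/def2-TZVP: outside that allowance; with nothing added the two barriers lie 1.1 kcal/mol apart; this step is itself among the 130 steps counted.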